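Start with what you can read off the drawing. Here is the step: `C[S@:6](=[O:8])[C:5]1(C2CC2)CC[CH2:9]1>>C[S:6][OH:8].C1CC1[C:5]1=[CH:9]CC1`. The substrate is built on a four-membered carbon ring. C5 carries a cyclopropyl group and the sulfur S6, and S6 in turn holds a methyl group and O8. Beside C5 in the ring stands C9, which carries H9. As drawn, from left to right, this step is a sulfoxide syn elimination.

What has to change? H9-O8 forms, H9-C9 breaks and C5-S6 breaks. C9-C5 rises to a double bond, and S6-O8 drops to a single bond. So the ring carbons lose a hydrogen and a sulfur in the same step, and the hydrogen ends up on the oxygen. That leaves you with some open questions. How do H9 and S6 stand to each other across C9-C5? How long are the reacting bonds at the transition state, and how far has each one come? How high is the barrier?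

Take the geometry. The optimised structure has an angle H9-C9-C5-S6 of 4° at the transition state. Now the distances, beginning in the reactant, which has H9-C9 measuring 1.10 Å at the reactant end of the path and C5-S6 measuring 1.89 Å. Then go to the saddle point, with H9-O8 at 1.29 Å and H9-C9 at 1.31 Å and C5-S6 at 2.56 Å at the transition state.

How far has each bond come? You need a scale for that: the bond orders are of Wiberg's kind, in the IAO basis and the charges are IAO charges, at B3LYP-D3(BJ)/def2-SVP. H9-O8 stands at 48% of its change in bond order at the transition state, and H9-C9 stands at 50% of its change in bond order. Along the path H9-C9 and H9-O8 change together. And the third bond? C5-S6 stands at 61% of its change in bond order at the transition state. What about C9-C5? The saddle point holds C9-C5 with a bond order of 1.31.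

Where does charge go as S6 leaves C5? Set S6 with a charge of 1.02 e at the reactant end of the path beside S6 with a charge of 0.57 e at the transition state. For the carbon end, set C5 with a charge of -0.08 e at the reactant end of the path beside C5 with a charge of 0.06 e at the transition state.

Where on the way from reactant to product do you stand at this point? The saddle point is central. Is there any intermediate stop? Along the path the bonds change in one stage.

Now the energy. The level is ωB97M-V/def2-TZVP//B3LYP-D3(BJ)/def2-SVP in the gas phase, the energies are given in free energy (harmonic, 1 atm) and a barrier is counted from the reactant at its lowest located minimum, unless something else is named. How high is the climb? Keeping the structures of the saddle point and of the minima on both sides as B3LYP-D3(BJ)/def2-SVP gave them, the barrier in free energy (harmonic, 1 atm) above the reactant at its lowest located minimum in the gas phase is 21.0 kcal/mol at B3LYP-D3(BJ)/def2-SVP, 22.5 kcal/mol at B3LYP/6-31G(d), 33.1 kcal/mol at M06-2X/def2-TZVP, 33.9 kcal/mol at ωB97X-D/def2-TZVP and 34.4 kcal/mol at ωB97M-V/def2-TZVP. And where does the step end? The separated products come with a 7.1 kcal/mol reaction energy at ωB97M-V/def2-TZVP//B3LYP-D3(BJ)/def2-SVP in the gas phase, in free energy (harmonic, 1 atm), between the separate, relaxed molecules of the two sides.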